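The forecaster could see the drawn structures, the bonds that change, the level and the medium. The forecaster could see no number of the calculation. The reaction as drawn is `CCO[C:9]1=[CH:1][CH:3]=[CH:5][C@@H:7]1[SiH:4](C)C>>CCO[C:9]1=[CH:7][C@@H:5]([SiH:4](C)C)[CH:3]=[CH:1]1`. As drawn, from left to right, this step is a [1,5]-sigmatropic shift of a silyl group around a cyclopentadiene ring.

The ring has five carbon atoms: C9, C1, C3, C5 and C7. In the reactant C7 is the saturated ring carbon, and it bears one hydrogen and the dimethylsilyl group through Si4. The ethoxy group stands on C9, one ring neighbour of C7. C5 is the other ring neighbour of C7, and it bears one hydrogen. The drawn double bonds of the reactant are C1-C9 and C5-C3. On the way to the product, Si4-C5 forms and Si4-C7 breaks. C7-C9 rises to a double bond, and C3-C1 rises to a double bond. C5-C3 drops to a single bond, and C1-C9 drops to a single bond. In the product C5 is the saturated ring carbon that bears the silyl group, and the ethoxy group stays on C9.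

From these structures the forecaster reasoned that silicon was large and polarizable. The forecaster inferred that silicon could hold a partially bonded arrangement bridging C7 and C5. The forecaster thought that this shift would be easier than a shift of hydrogen or of an alkyl group. The ethoxy group on C9 was expected to stabilise the ring at the transition state and to ease the barrier slightly. Silicon was expected to bridge the two carbons almost symmetrically. The forecaster concluded that the transition state would be central. The forecaster expected Si4-C5 and Si4-C7 both to be stretched beyond a normal silicon-carbon single bond. It judged that Si4-C7 would be marginally shorter than Si4-C5.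

For the energies that come next, energies are given in free energy (harmonic, 1 M) at B3LYP-D3(BJ)/def2-TZVP//B3LYP-D3(BJ)/def2-SVP in the gas phase, unless something else is named, and a barrier is counted from the reactant at its lowest located minimum. The calculation assigns the step a reaction energy in free energy (harmonic, 1 M) between the separate, relaxed molecules of the two sides at B3LYP-D3(BJ)/def2-TZVP//B3LYP-D3(BJ)/def2-SVP in the gas phase that comes to -0.2 kcal/mol. Five sets of energies bear on the climb. Keeping the structures of the saddle point and of the minima on both sides as B3LYP-D3(BJ)/def2-SVP gave them, the barrier in free energy (harmonic, 1 M) above the reactant at its lowest located minimum in the gas phase is 19.8 kcal/mol at B3LYP-D3(BJ)/def2-SVP, 18.9 kcal/mol at B3LYP-D3(BJ)/6-31G(d), 16.0 kcal/mol at PBE0-D3(BJ)/def2-TZVP, 18.6 kcal/mol at ωB97X-D/def2-TZVP and 19.0 kcal/mol at B3LYP-D3(BJ)/def2-TZVP. The blind forecast of 15.0 kcal/mol for the barrier in free energy (harmonic, 1 M) above the reactant at its lowest located minimum at B3LYP-D3(BJ)/def2-TZVP//B3LYP-D3(BJ)/def2-SVP in the gas phase lies 4.0 kcal/mol under the calculated value.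

The medium is a further question for the barrier. Going from the gas phase to the SMD (solvation model based on density) continuum model of toluene at B3LYP-D3(BJ)/def2-SVP, in electronic energy, moves the barrier, counted from the reactant at its lowest located minimum, by 0.3 kcal/mol, which counts as about the same. Going from the gas phase to the SMD (solvation model based on density) continuum model of acetonitrile at B3LYP-D3(BJ)/def2-SVP, in electronic energy, moves the barrier, counted from the reactant at its lowest located minimum, by 0.7 kcal/mol, which counts as about the same.

The geometry of the saddle point comes next. This stationary point has a single imaginary frequency of 289i cm-1. Of the stretching of the two forming and breaking bonds in the imaginary mode, Si4-C5 makes up 50%. Of the stretching of the two forming and breaking bonds in the imaginary mode, Si4-C7 makes up 50%. Along the path the bonds change in one stage.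

The bond to C7 comes under review with Si4-C7 at 1.93 Å at the reactant end of the path. The optimised structure then has Si4-C7 at 2.17 Å at the transition state. The forecast of 2.22 Å for Si4-C7 is 0.05 Å longer than the calculated value and counts as a hit. For the new bond to silicon, the path ends with Si4-C5 at 1.92 Å at the product end of the path. The computed geometry has Si4-C5 at 2.15 Å at the transition state. The forecast of 2.28 Å for Si4-C5 is 0.13 Å longer than the calculated value and counts as a hit. Si4-C5 at the transition state, 2.15 Å, and Si4-C7, 2.17 Å, are about the same.

Charges and bond orders describe the same structure: the bond orders are of Wiberg's kind, in the IAO basis and the charges are IAO charges, at B3LYP-D3(BJ)/def2-SVP. Si4 shows a charge of 0.97 e on Si4 at the reactant end of the path and a charge of 1.00 e on Si4 at the transition state. On the ring, C7 shows a charge of -0.38 e on C7 at the reactant end of the path and a charge of -0.28 e on C7 at the transition state. Its neighbour C5 shows a charge of -0.19 e on C5 at the reactant end of the path and a charge of -0.27 e on C5 at the transition state.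

How far have the bonds come at the transition state? The two bonds to silicon have an Si4-C5 bond order of 0.42 and an Si4-C7 bond order of 0.39. In the ring, one pair of bonds has a C7-C9 bond order of 1.30 and a C3-C1 bond order of 1.44. The other pair has a C5-C3 bond order of 1.34 and a C1-C9 bond order of 1.37. Si4-C5 has covered 53% of the way to its product bond order. Si4-C7 has covered 52% of the way to its product bond order. On average the two forming and breaking bonds stand at 53% of their change in bond order. The blind forecast that the transition state would be central holds: this is a central transition state.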